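What happens when these two molecules meet, and how high is the barrier?

The ring in which the bonds change holds five atoms, all of them reacting atoms at the transition state of this step: `C=C[C:3]#[N+:5][O-:1].CN(C)/[CH:2]=[CH:4]/C#N>>C=C[C:3]1=[N:5][O:1][C@@H:4](C#N)[C@@H:2]1N(C)C`. Walk round that ring and you meet O1, N5, C3, C2 and C4, and then O1 again. Three of these atoms come from the first molecule, where C3, N5 and O1 make a chain, with a triple bond from C3 to N5 and a single bond from N5 to O1. As drawn, N5 carries a formal positive charge and O1 a formal negative charge. C3 also bears a vinyl group, whose carbon-carbon double bond stands unchanged in the product. The other two atoms come from the second molecule, where C2 and C4 share a double bond drawn trans, with the dimethylamino group on C2 and the cyano group on C4.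

Now look at the ends. The chain ends in C3 and O1, the double bond ends in C2 and C4, and the product as drawn gives the pairing: C3 bonds to C2, the carbon with the dimethylamino group, and O1 bonds to C4, the carbon with the cyano group. Two bonds form in the same step, C3-C2 and O1-C4. In that step C3-N5 drops to a double bond and C2-C4 drops to a single bond. N5-O1 is drawn single on both sides, and the product as drawn carries no formal charges. Nothing is lost: every atom of the two molecules stands in the product, `C=C[C:3]1=[N:5][O:1][C@@H:4](C#N)[C@@H:2]1N(C)C`. There C3 and N5 share the ring's double bond, the vinyl group stays on C3, the cyano group keeps its triple bond, and C2 and C4 are ring carbons with one hydrogen each, both drawn with a defined configuration.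

How high is the barrier of this step?

No structure was relaxed in a solvent: each number there rests on single points at the gas-phase geometries and is set against the gas phase; energies are electronic, at B3LYP-D3(BJ)/def2-SVP, the barrier counted from the complex of the two partners; 0.5 kcal/mol or less counts as about the same. The calculation gives this step a barrier of 28.8 kcal/mol in the gas phase. In acetonitrile the conductor-like model lowers the barrier by 0.8 kcal/mol and SMD lowers it by 0.6 kcal/mol. In toluene the conductor-like model lowers the barrier by 0.4 kcal/mol and SMD raises it by 0.5 kcal/mol: both count as about the same as in the gas phase. Acetonitrile and toluene leave the barrier about where the other does, 0.4 kcal/mol apart, both in the conductor-like model. Charges are IAO charges. The labelled atoms are the oxygen O1, the nitrogen N5 and the carbons C2, C3 and C4 as drawn, and at them C3-C2 forms, O1-C4 forms, C3-N5 drops to a double bond and C2-C4 drops to a single bond. Signs aside, the labelled atoms bear 0.30 e less charge at the transition state than at the reactant end of the path. In every 100 steps computed alike whose labelled atoms bear over 0.10 e less charge, signs aside, at the transition state, acetonitrile in the conductor-like model lowers the barrier in 31, raises it in 33 and leaves it about the same in 36: this step belongs to the 31 with the lower barrier; in SMD acetonitrile lowers this step's barrier.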